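Which bonds are made and broken in the step `O=[C:1]1[CH:7]=[CH:8][C@H:6]1c1ccco1>>O=[C:1]=[CH:7]/[CH:8]=[CH:6]/c1ccco1`?

The step drawn here, read from left to right, is an electrocyclic ring opening of a cyclobutenone to a vinylketene.

The bond that has to be broken is C1-C6, and no bond forms between atoms that are unbonded in the reactant. The left-hand molecule is a four-membered carbon ring that holds a ketone and one ring double bond. In it C1 is the carbonyl carbon, C7 and C8 are the two alkene carbons, and C6 is the saturated ring carbon. C6 is a stereocentre as drawn, and its substituents are a hydrogen and a furan ring, attached through the furan carbon next to the furan oxygen. The right-hand molecule, an isomer of the left-hand one, is an open chain. One end of the chain is the ketene unit, with C1 doubly bonded to the oxygen and to C7. The other end is C6, which bears the furan ring. With C1-C6 gone, C1-C7 rises to a double bond and C8-C6 rises to a double bond, while C7-C8 drops to a single bond. The double bond C8-C6 is drawn trans: C7 and the furan ring stand on opposite sides of it. C6 is no stereocentre on the product side.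

Each reaction energy is the difference between the minima at the two ends of the path: what the product side has, less what the reactant side has; energies, geometries and harmonic frequencies alike come from B3LYP-D3(BJ)/def2-SVP, gas phase; in this class one molecule becomes another; each species counts as an ideal gas at 1 atm, 298.15 K. The correction of this step is -1.7 kcal/mol: its reaction energy is -11.1 kcal/mol in electronic energy and -12.8 kcal/mol in free energy. The entropy term alone comes to -1.4 kcal/mol: as many molecules leave as entered, and what changes is mostly vibration; the rest of the correction, -0.3 kcal/mol, is zero-point energy and thermal enthalpy. Over 550 computed steps of every class in which one molecule becomes another (up to 23 non-hydrogen atoms), the median correction is +0.7 kcal/mol, four in five from -1.8 kcal/mol to +3.6 kcal/mol; for a step whose class is not counted, that gives: electronic reaction energy plus 0.7 kcal/mol, margin 2.9 kcal/mol. In this class by itself 127 steps are counted: a median correction of -1.6 kcal/mol, with four in five from -2.4 kcal/mol to -0.8 kcal/mol; the step told here stands inside that range. The finer rule puts the reaction energy in free energy of a further step of the class at its electronic reaction energy less 1.6 kcal/mol, margin 0.8 kcal/mol (how far that range reaches from its median); the margins told here describe the correction's spread, not the reaction energy's accuracy. On this step the coarser rule gives -10.4 kcal/mol against -12.8 kcal/mol computed: 2.4 kcal/mol apart, inside the coarser rule's margin of 2.9 kcal/mol. With the class's median instead, -11.1 kcal/mol less 1.6 kcal/mol makes -12.7 kcal/mol, 0.1 kcal/mol away from the computed -12.8 kcal/mol, inside the class's margin of 0.8 kcal/mol; the nearer estimate is the class's.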